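Let us begin with what the forecaster has in front of it: the two structures, the bonds that change, the level and the medium. No energy, length or charge from the calculation reaches it. Here is the board: `C/[N+:1]([CH2-:4])=[CH:6]/C.C/[CH:3]=[CH:7]/CC#N>>C[N:1]1[CH2:4][C@@H:7](CC#N)[C@H:3](C)[C@H:6]1C`. The step drawn here, read from left to right, is a 1,3-dipolar cycloaddition of an azomethine ylide to an alkene. Partner A is `[CH2-:4]/[N+:1](C)=[CH:6]\C`, which bears N1, C4 and C6, and partner B is `C/[CH:3]=[CH:7]/CC#N`, which bears C3 and C7.

Let us read the drawing slowly. In partner A, N1 carries a methyl group and a formal positive charge. It is joined to C4, a methylene end with the formal negative charge, and drawn double to C6, which bears a methyl group. In partner B, C3 bears a methyl group, C7 bears a cyanomethyl group, and a double bond joins the two. The new bonds are C6-C3 and C4-C7, so a five-membered ring closes through N1, C4, C7, C3 and C6. In the same step C3-C7 drops to a single bond, and so does C6-N1.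

Now we follow the forecaster through these structures. The forecaster judged partner A to be an electron-rich dipole and a good nucleophile. The forecaster judged partner B to be only weakly activated, since the cyanomethyl group on C7 should act only by induction through one saturated carbon. From those two judgments the forecaster inferred a barrier for the climb from the complex of the two partners. The forecaster expected the two new bonds to differ in length. It reasoned that C4 should be the most nucleophilic end of partner A. It expected the cyanomethyl group to leave C7 slightly short of electrons, a premise that is probably mistaken, since such a group tends to make the far carbon, C3, the electron-poorer end of the double bond. It expected C4-C7 to be the shorter contact at the transition state. It expected C6-C3 to lag, with a methyl group on each of its two carbons. Last, the forecaster reasoned that a strongly exothermic step between mildly polarized partners should pass through an early transition state.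

With that on the board, we turn to the calculation. The level is ωB97X-D/def2-TZVP//B3LYP-D3(BJ)/def2-SVP in the gas phase, the energies are given in electronic energy and a barrier is counted from the complex of the two partners, unless something else is named. How high is the climb from the complex to the saddle point? One set of structures, the saddle point and the minima on both sides as optimised at B3LYP-D3(BJ)/def2-SVP, gives a barrier in electronic energy above the complex of the two partners in the gas phase of 6.6 kcal/mol at B3LYP-D3(BJ)/def2-SVP, 9.3 kcal/mol at B3LYP/6-31G(d), 8.7 kcal/mol at ωB97M-V/def2-TZVP, 9.1 kcal/mol at ωB97X-D/6-311+G(d,p) and 10.1 kcal/mol at ωB97X-D/def2-TZVP. The blind forecast of 15.0 kcal/mol for the barrier in electronic energy above the complex of the two partners at ωB97X-D/def2-TZVP//B3LYP-D3(BJ)/def2-SVP in the gas phase lies 4.9 kcal/mol over the calculated value. Beyond the saddle point comes a -63.4 kcal/mol reaction energy between the minima at the two ends of the path, in electronic energy at ωB97X-D/def2-TZVP//B3LYP-D3(BJ)/def2-SVP in the gas phase.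

What does the saddle point ask of each molecule? The energy spent on shape is the place to start. The electronic distortion energy of partner A at B3LYP-D3(BJ)/def2-SVP in the gas phase, 8.6 kcal/mol, and that of partner B, 8.3 kcal/mol, are about the same. Once the two molecules meet, the calculation shows an electronic interaction energy of -18.2 kcal/mol between the two distorted partners at the transition state at B3LYP-D3(BJ)/def2-SVP in the gas phase.

Now the geometry, one contact at a time. The optimised structure has a C6-C3 distance of 2.46 Å at the transition state. The forecast of 2.33 Å for C6-C3 is 0.13 Å shorter than the calculated value and counts as a hit. For the remaining contact, the same structure shows a C4-C7 distance of 2.48 Å. The forecast of 2.20 Å for C4-C7 is 0.28 Å shorter than the calculated value. For comparison, the closed ring has a C6-C3 distance of 1.54 Å at the product end of the path and a C4-C7 distance of 1.54 Å.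

Let us turn to the frontier orbitals. We write up the HOMO of partner A at -4.1 eV at B3LYP-D3(BJ)/def2-SVP and the LUMO of partner A at 0.2 eV at B3LYP-D3(BJ)/def2-SVP. Beside them go the HOMO of partner B at -7.2 eV at B3LYP-D3(BJ)/def2-SVP and the LUMO of partner B at 0.1 eV at B3LYP-D3(BJ)/def2-SVP. The gap from the HOMO of partner B to the LUMO of partner A at B3LYP-D3(BJ)/def2-SVP, 7.4 eV, is larger than the gap from the HOMO of partner A to the LUMO of partner B at B3LYP-D3(BJ)/def2-SVP, 4.1 eV.

That brings us to charge and bond order, and we need our terms. By bond order is meant the Wiberg bond order in the IAO basis, by charge the IAO charge, at B3LYP-D3(BJ)/def2-SVP. Partner A has given up 0.16 e of charge at the transition state, and partner B has taken up 0.16 e of charge at the transition state.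

Now the bonds themselves. The forming pair stands at a C6-C3 bond order of 0.25 at the transition state and a C4-C7 bond order of 0.26. The bonds of the two starting molecules stand at a C6-N1 bond order of 1.32, a C3-C7 bond order of 1.63 and a C4-N1 bond order of 1.31. On average the two forming bonds stand at 26% of their change in bond order, and the structure has a synchronicity of 0.99 at the transition state. Along the path the bonds change in one stage, and along the path C6-C3 and C4-C7 change together. Where on the path does the saddle point stand? The blind forecast that the transition state would be early holds: the saddle point is early.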